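I start with the ring of atoms in which the bonds change, and for that I need the step as drawn: `C/[CH:4]=[CH:1]/[CH2:5][O:7]/[CH:2]=[CH:3]/c1ccc(C(F)(F)F)cc1>>C[C@H:4]([CH:1]=[CH2:5])[C@@H:3](c1ccc(C(F)(F)F)cc1)[CH:2]=[O:7]`. I walk along the reactant from C3, which bears the aryl ring with its trifluoromethyl group, to C4, which bears the methyl group. The path runs C3, C2, O7, C5, C1, C4. Those are the reacting atoms. At the saddle point they form a ring of six atoms, in a boat.

Now I go through the bonds one at a time. C3-C4 forms. O7-C5 breaks. C2-O7 rises to a double bond. C5-C1 rises to a double bond. C3-C2 drops to a single bond. C1-C4 drops to a single bond. The product carries an aldehyde group on C3 and a vinyl group on C4. I have the connectivity, and I can name the step.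

As drawn, from left to right, this step is a Claisen-type [3,3]-sigmatropic rearrangement of an allyl vinyl or allyl aryl ether, sulfide or amine.

The structures come from one optimisation: the saddle point and the minima on both sides were optimised at B3LYP-D3(BJ)/def2-SVP. Every other level is a single point on those structures. I write down my questions. What barrier does each level give? What reaction energy does each level give? How far does each barrier stand from the one at the geometry's own level?

I need a convention for the energies. Unless something else is named, barriers are counted from the reactant at its lowest located minimum and given in electronic energy, in the gas phase, at B3LYP-D3(BJ)/def2-SVP.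

I begin at the geometry's own level, where the calculation gives a barrier that comes to 27.1 kcal/mol in electronic energy above the reactant at its lowest located minimum at B3LYP-D3(BJ)/def2-SVP in the gas phase. Now the single points. The first one yields a barrier that comes to 26.1 kcal/mol in electronic energy above the reactant at its lowest located minimum at B3LYP-D3(BJ)/6-31G(d)//B3LYP-D3(BJ)/def2-SVP in the gas phase. I move to the next name and find a barrier that comes to 31.0 kcal/mol in electronic energy above the reactant at its lowest located minimum at PBE0-D3(BJ)/def2-SVP//B3LYP-D3(BJ)/def2-SVP in the gas phase. The last name on my list brings a barrier that comes to 35.8 kcal/mol in electronic energy above the reactant at its lowest located minimum at M06-2X/def2-TZVP//B3LYP-D3(BJ)/def2-SVP in the gas phase.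

Now the far end of the step, in the same order of levels. I note a reaction energy that comes to -10.0 kcal/mol in electronic energy between the reactant and the product, each at its lowest located minimum at B3LYP-D3(BJ)/def2-SVP in the gas phase. Next comes a reaction energy that comes to -10.4 kcal/mol in electronic energy between the reactant and the product, each at its lowest located minimum at B3LYP-D3(BJ)/6-31G(d)//B3LYP-D3(BJ)/def2-SVP in the gas phase. I add a reaction energy that comes to -10.9 kcal/mol in electronic energy between the reactant and the product, each at its lowest located minimum at PBE0-D3(BJ)/def2-SVP//B3LYP-D3(BJ)/def2-SVP in the gas phase. I close this list with a reaction energy that comes to -9.7 kcal/mol in electronic energy between the reactant and the product, each at its lowest located minimum at M06-2X/def2-TZVP//B3LYP-D3(BJ)/def2-SVP in the gas phase.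

That leaves my last question, the distance of each barrier from the reference. I take the single points one by one. For the first, with B3LYP-D3(BJ)/def2-SVP as the reference, B3LYP-D3(BJ)/6-31G(d)//B3LYP-D3(BJ)/def2-SVP moves the barrier, counted from the reactant at its lowest located minimum, by no more than 1.0 kcal/mol, in electronic energy in the gas phase: the two values count as about the same. For the second, with B3LYP-D3(BJ)/def2-SVP as the reference, PBE0-D3(BJ)/def2-SVP//B3LYP-D3(BJ)/def2-SVP gives a barrier, counted from the reactant at its lowest located minimum, that is 3.9 kcal/mol higher, in electronic energy in the gas phase. For the third, with B3LYP-D3(BJ)/def2-SVP as the reference, M06-2X/def2-TZVP//B3LYP-D3(BJ)/def2-SVP gives a barrier, counted from the reactant at its lowest located minimum, that is 8.7 kcal/mol higher, in electronic energy in the gas phase.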